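Let us start with what the forecaster had in front of it: the structures, the bonds that change, the level and the medium, and no number of the calculation at all. We put the step on the board: `C[C:2](=O)[O:6]/[C:5](C)=[CH:3]\[C:8](c1ccoc1)=[O:1]>>C[C:2](=O)[O:1]/[C:8](c1ccoc1)=[CH:3]\[C:5](C)=[O:6]`. As drawn, from left to right, this step is a 1,5-shift of an acyl group between the two oxygens of an enol ester of a 1,3-dicarbonyl compound.

We read the left side first. The acyl carbon C2 sits on O6, and O6 sits on C5, which also bears a methyl group. C5 is double-bonded to C3, C3 is joined to C8, and C8 carries the carbonyl oxygen O1 and the furan ring. On the right side C2 sits on O1, and O6 is now the carbonyl oxygen on C5. So O1-C2 forms and O6-C2 breaks. C8-C3 rises to a double bond, C5-O6 rises to a double bond, O1-C8 drops to a single bond and C3-C5 drops to a single bond.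

The forecaster reasoned that the two ends should lie close in energy, since only furan and methyl would trade places on the enol carbon. It thought that this would pull the transition state toward neither side. The forecaster expected a central transition state with both carbon-oxygen bonds stretched to roughly the same partial-bond length and the forming O1-C2 a little longer than the breaking O6-C2. The forecaster judged the acyl carbon reasonably electrophilic and O1 a modest nucleophile. From that it expected the cyclic transition state to be accessible but not cheap.

We turn to the forming bond. The optimised saddle point has an O1-C2 distance of 1.74 Å at the transition state. The forecast of 1.95 Å for O1-C2 came out 0.21 Å too long. Then comes an O1-C2 distance of 1.39 Å at the product end of the path.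

Now the bond that has to break. It starts out with an O6-C2 distance of 1.39 Å at the reactant end of the path, and the saddle point has an O6-C2 distance of 1.74 Å at the transition state. The forecast of 1.85 Å for O6-C2 came out 0.11 Å too long, which counts as a hit. O1-C2 at the transition state, 1.74 Å, and O6-C2, 1.74 Å, are about the same.

How high is this pass? Barriers are counted from the minimum at the reactant end of the path; unless something else is named they are given in free energy (low modes after Grimme, 1 M), in the gas phase, at ωB97X-D/def2-TZVP//B3LYP-D3(BJ)/def2-SVP. For the overall step we have a reaction energy in free energy (low modes after Grimme, 1 M) between the minima at the two ends of the path at ωB97X-D/def2-TZVP//B3LYP-D3(BJ)/def2-SVP in the gas phase that comes to -0.4 kcal/mol. With the saddle point and the minima on both sides kept as optimised at B3LYP-D3(BJ)/def2-SVP, the barrier in free energy (low modes after Grimme, 1 M) above the minimum at the reactant end of the path in the gas phase comes to 12.0 kcal/mol at B3LYP-D3(BJ)/def2-SVP, 11.6 kcal/mol at B3LYP/6-31G(d), 15.8 kcal/mol at M06-2X/6-31G(d), 13.9 kcal/mol at ωB97M-V/def2-TZVP and 14.6 kcal/mol at ωB97X-D/def2-TZVP. The blind forecast of 29.0 kcal/mol for the barrier in free energy (low modes after Grimme, 1 M) above the minimum at the reactant end of the path at ωB97X-D/def2-TZVP//B3LYP-D3(BJ)/def2-SVP in the gas phase came out 14.4 kcal/mol too high.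

We can also put a medium around the molecule. Going from the gas phase to the SMD (solvation model based on density) continuum model of acetonitrile at B3LYP-D3(BJ)/def2-SVP, in electronic energy, moves the barrier, counted from the reactant at its lowest located minimum, by 0.1 kcal/mol, which counts as about the same. Going from the gas phase to the SMD (solvation model based on density) continuum model of toluene at B3LYP-D3(BJ)/def2-SVP, in electronic energy, moves the barrier, counted from the reactant at its lowest located minimum, by 0.2 kcal/mol, which counts as about the same.

What does the saddle point look like from the inside? Bond orders are Wiberg bond orders in the IAO basis and charges are IAO charges, at B3LYP-D3(BJ)/def2-SVP. The two bonds to C2 carry an O1-C2 bond order of 0.48 at the transition state and an O6-C2 bond order of 0.48. Along the chain between the oxygens we find a C8-C3 bond order of 1.33 and a C5-O6 bond order of 1.39. The remaining two bonds carry an O1-C8 bond order of 1.36 and a C3-C5 bond order of 1.36.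

On the oxygens, the reactant has -0.46 e on O1 at the reactant end of the path and -0.33 e on O6. The saddle point has -0.40 e on O1 at the transition state and -0.39 e on O6. The acyl carbon carries 0.54 e on C2 at the reactant end of the path, and then 0.55 e on C2 at the transition state.

Now we walk the path itself. Along the path the bonds change in one stage. Along the path O6-C2 and O1-C2 change together. O1-C2 has covered 49% of the way to its product bond order at the transition state, and O6-C2 has covered 52% of the way to its product bond order. On average the two forming and breaking bonds stand at 50% of their change in bond order, with a synchronicity of 0.97 at the transition state. The blind forecast that the transition state would be central holds: the saddle point is central.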